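Student: In `C=[C:2](O/[C:1](C)=[CH:3]/N)[OH:8]>>C=[C:2]1O[C:1]1(C)[CH:3](N)[OH:8]`, what has to happen to the atoms, and how do I judge the barrier of this step?

Tutor: C2-C1 and C3-O8 are the bonds to be made, C2-O8 is the bond to be broken, and C1-C3 drops to a single bond. The bonds that change in this step: a carbon-carbon bond forms, a carbon-oxygen bond forms, a carbon-oxygen bond breaks and a carbon-carbon double bond becomes a single bond; the members of its class, steps that start from one molecule, drawn from a public data set and recomputed here, share this pattern. Of a structure only the changing bonds, and which of them have an atom in common, decide on membership; 10 non-hydrogen atoms is the largest member's size. The reactant is a neutral open chain, and one oxygen in its middle links C2 to C1. C2 is joined by a double bond to a methylene group, and it also carries the hydroxyl oxygen O8. C1 carries a methyl group and is joined by a double bond to C3. C3 carries one hydrogen and an amino group. As drawn, the bridging oxygen on C1 and the amino group on C3 stand on opposite sides of that double bond. What is new in the product is a three-membered ring of two carbons and the bridging oxygen. In it, C2 bears the methylene group outside the ring, and C1 bears the methyl group and C3. C3, outside the ring, bears one hydrogen, the amino group and O8 as its hydroxyl group. Gas phase, electronic energies, barriers from the minimum at the reactant end of the path; the geometries come from B3LYP-D3(BJ)/def2-SVP. Between B3LYP-D3(BJ)/def2-SVP and ωB97M-V/def2-TZVP this step's barrier moves by -0.3 kcal/mol: from 74.5 kcal/mol to 74.2 kcal/mol. Among the 125 steps of its class computed alike the median move is +0.1 kcal/mol; between -1.9 kcal/mol and +3.1 kcal/mol lie eight of ten: this step lies inside that span. The class's median move is small, +0.1 kcal/mol, so it is the allowance that counts; for a next step of this class computed alike, add the class's median to its barrier at B3LYP-D3(BJ)/def2-SVP and allow 3.0 kcal/mol either way for the barrier at ωB97M-V/def2-TZVP: eight of ten or more of the counted steps lay inside. With nothing added this step's barrier at B3LYP-D3(BJ)/def2-SVP lies 0.3 kcal/mol from the one at ωB97M-V/def2-TZVP; the class's median brings it to 74.6 kcal/mol, which is 0.4 kcal/mol off: within the allowance; for this one step adding the median widens the miss. This step is itself among the 125 steps counted.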